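Starting from what sits on and beside the reacting atoms in `O=[N+]([O-])c1cccc([C:2]2=[CH:1][CH:5]=[CH:3]C[CH2:4]2)c1>>O=[N+]([O-])c1cccc([C:2]2=[CH:4]C[CH2:3][CH:5]=[CH:1]2)c1`: C2 bears an aryl group, a phenyl ring with a nitro group meta to the carbon bonded to C2. C4, right next to C2, is a ring methylene, and H4 is one of its two hydrogens. C1, C5 and C3 each carry one hydrogen and no other group. One ring carbon has no label: a methylene bonded to both C3 and C4, with nothing on it but its two hydrogens. The step drawn here, read from left to right, is a [1,5]-sigmatropic hydrogen shift.

Both molecules are aryl-substituted cyclohexadienes, each with a six-membered carbon ring and two conjugated double bonds, and they are isomers of each other. In the reactant the double bonds are C2-C1 and C5-C3. The reacting atoms make up a chain of five carbons, in the order C4, C2, C1, C5, C3. The two ends of that chain, C4 and C3, are both bonded to the unlabelled methylene, which takes no part in the bond changes.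

Now the bonds, one by one. H4-C4 breaks and H4-C3 forms, so H4 goes from one end of the chain to the other. C4-C2 rises to a double bond, and C1-C5 rises to a double bond as well. C2-C1 drops to a single bond, and C5-C3 drops to a single bond too. Both double bonds have moved along the chain, and the diene of the product runs C4, C2, C1, C5.

Reading the product atom by atom: C4 now has one hydrogen, and C3 has become a ring methylene with the former H4 as one of its two hydrogens. C1 and C5 keep their single hydrogens. The bond from C2 to the aryl group stays intact, and so does every bond of the nitro group. The aryl group stands on an end carbon of the diene in the reactant and on an inner carbon of the diene in the product.

Energies are electronic, at B3LYP-D3(BJ)/def2-SVP in the gas phase, counted from the minimum at the reactant end of the path; how far a bond has come means the share made of its change in Wiberg bond order between the path's two ends. This step's barrier is 43.6 kcal/mol and its reaction energy +1.0 kcal/mol. The saddle point in numbers: H4-C3 1.51 Å (bond order 0.44) and H4-C4 1.52 Å (bond order 0.44). 50%: so far, on the mean, the two forming and breaking bonds have come at the saddle point; over 508 steps of the class, computed alike, the median is 49%, and the middle eight tenths run from 47% to 51%: this step lies at the upper edge of that span, within a point of its end. Halved at the median of their reaction energies, -3.4 kcal/mol, these steps show a median of 49% at the saddle points of the half with the lower reaction energies and of 50% in the other half: within a point of each other: in this class the two halves do not part; this step is of the half with the higher reaction energies. Three classes computed alike, in the order of their median reaction energies, each with that median and with the median of how far the bonds have come at its saddle points: a 1,3-dipolar cycloaddition of an azomethine ylide to an alkene, 258 steps: -43.0 kcal/mol, 27%; a [2+2] cycloaddition of a ketene with an alkene to a cyclobutanone, 53 steps: -28.4 kcal/mol, 41%; this step's class, 508 steps: -3.4 kcal/mol, 49%. Eight of ten or more of the steps of this step's class keep within 2 points of its median; allow for as much on a next step of the class.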